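Bonds to make and break in `OC[C:2]#[C:5][CH2:8][O:3][CH:1]=[CH2:6]>>OC[C:2]([CH2:6][CH:1]=[O:3])=[C:5]=[CH2:8]`: C6-C2 has to form and O3-C8 has to break. On the left stands `C=COCC#CCO`, an alkyne with an alcohol arm at one end of the triple bond and a vinyl ether arm at the other. On the right stands `C=C=C(CO)CC=O`, an allene that carries an aldehyde chain. The step drawn here, read from left to right, is a propargyl Claisen-type [3,3]-sigmatropic rearrangement to an allene.

Walking along the left structure: the hydroxymethyl group sits on C2, and C2 is triply bonded to C5. C5 has one further neighbour, the methylene carbon C8, which is joined to O3. O3 links C8 to C1, and C1, with one hydrogen, is double-bonded to the terminal methylene carbon C6. C1, C6 and C8 carry nothing but hydrogen beyond the atoms of the chain. The hydroxymethyl group on C2 is the one group outside the reacting atoms, and it sits on the carbon that takes up the new bond. No bond inside that group changes.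

Now the changes, atom by atom. The new bond C6-C2 joins the terminal methylene carbon of the vinyl part to the alkyne carbon bearing the hydroxymethyl group. O3-C8 breaks, which takes the oxygen off the methylene carbon. Four further bonds change order. C1-O3 rises to a double bond, and that is the aldehyde carbonyl. C6-C1 drops to a single bond. C8-C5 rises to a double bond. C5-C2 goes from triple to double, so C5 ends up as the central carbon of the allene, with C2 and C8 at its two ends.

Reading the right structure the same way: C2 now bears the hydroxymethyl group and the new chain, in which C6 is a methylene carbon and C1 is the aldehyde carbon with its one hydrogen. C8 is the terminal methylene carbon of the allene. Neither drawn structure contains a ring. At the saddle point the reacting atoms form a ring of six atoms: C1, O3, C8, C5, C2 and C6.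

At B3LYP-D3(BJ)/def2-SVP in the gas phase: electronic energies, counted from the minimum at the reactant end of the path; a bond's progress is the share made of its change in Wiberg bond order between the path's two ends. The barrier comes to 24.8 kcal/mol, the reaction energy to -24.9 kcal/mol. The saddle point has C6-C2 at 2.13 Å (bond order 0.36) and O3-C8 at 1.74 Å (bond order 0.57). There the two forming and breaking bonds have come 38% of their way on the mean; in its class, 120 steps computed alike, the median is 38% and eight of ten lie between 32% and 41%: this step lies inside that span. Halved at the median of their reaction energies, -24.9 kcal/mol, these steps show a median of 37% at the saddle points of the more downhill half and of 40% in the other half: in this class the bonds have come less far at the saddle points of the more downhill steps; this step is of the more downhill half. Three classes, computed alike and ordered by their median reaction energies, each with that median and, behind it, the median of how far the bonds have come at its saddle points: a 1,3-dipolar cycloaddition of a nitrile sulfide to an alkene, 410 steps: -33.6 kcal/mol, 27%; this step's class, 120 steps: -24.9 kcal/mol, 38%; an electrocyclic ring opening of a cyclobutenone to a vinylketene, 632 steps: -1.5 kcal/mol, 59%. On a next step of this step's class allow for 6 points to either side of the class's median: eight of ten or more of its steps lie within that; less far the more downhill that next step is. At the more reliable ωB97M-V/def2-TZVP the median reaction energy for the 1,3-dipolar cycloaddition of a nitrile sulfide to an alkene would be about -44 kcal/mol in place of -33.6 kcal/mol.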